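`CO[c:2]1[cH:9][cH:5]o[cH:8]1.C[CH:7]=[O:3]>>CO[C:2]1=[CH:9][C@H:5]2O[C@@H:8]1[O:3][C@@H:7]2C`

`CO[c:2]1[cH:9][cH:5]o[cH:8]1.FC(F)(F)[CH:7]=[O:3]>>CO[C:2]1=[CH:9][C@H:5]2O[C@@H:8]1[O:3][C@@H:7]2C(F)(F)F`

Read from left to right, both reactions drawn here are of one class: each is a hetero-Diels-Alder reaction of a diene with a heterodienophile.

The single change between the two structures lies on C7, the carbonyl carbon of the aldehyde: the methyl member has a methyl group there, the trifluoromethyl member a trifluoromethyl group. The aldehyde is acetaldehyde in the methyl member and trifluoroacetaldehyde in the trifluoromethyl member. Both members share one diene, a furan with a methoxy group on C2, whose ring runs C2, C9, C5, the ring oxygen, C8. C5 and C8 are the two carbons bonded to the ring oxygen, and they are the ends of the diene. C7 and O3 are the two atoms of the carbonyl group. Two bonds form, C5-C7 and C8-O3, and none breaks. C7-O3 drops to a single bond. C2-C8 and C5-C9, double in the furan as drawn with alternating bonds, drop to single bonds, and C9-C2 rises to a double bond. The changed group stands directly on C7, an atom that gains a bond. Each product is a bridged bicycle. Its six-membered ring runs C5, C9, C2, C8, O3, C7, and the furan oxygen spans C5 and C8 as a one-atom bridge. The methoxy group stays on C2, and C7 keeps the methyl or trifluoromethyl group.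

The energies at both levels rest on the geometries optimised at B3LYP-D3(BJ)/def2-SVP; the kind of energy and the medium stay the same throughout: electronic energy, in the gas phase; a barrier means, for both members, the height above the separated molecules; at 1.0 kcal/mol or less a gap counts as too close to call. Each member's transition state is the exo one; the endo paths are not compared here.

At B3LYP/def2-SVP the calculation gives 30.1 kcal/mol for the methyl member and 19.2 kcal/mol for the trifluoromethyl member: the two lie 10.9 kcal/mol apart, and the trifluoromethyl member has the lower barrier.

At B3LYP-D3(BJ)/def2-SVP one finds a barrier of 24.2 kcal/mol for the methyl member and of 13.1 kcal/mol for the trifluoromethyl member; the trifluoromethyl member's is the lower by 11.1 kcal/mol.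

The barriers move by -5.9 kcal/mol for the methyl member and by -6.1 kcal/mol for the trifluoromethyl member between B3LYP/def2-SVP and B3LYP-D3(BJ)/def2-SVP; taken as the trifluoromethyl member's barrier less the methyl member's, the gap is -10.9 kcal/mol at B3LYP/def2-SVP and -11.1 kcal/mol at B3LYP-D3(BJ)/def2-SVP, a move of 0.2 kcal/mol.

Over 509 counted pairs, made of 516 reactions of this class, the sizes of the moves have these medians: 7.2 kcal/mol for a barrier, 0.3 kcal/mol for a gap; for eight of ten gaps the move is 0.8 kcal/mol or less; among the 349 pairs with a called gap at B3LYP/def2-SVP the order is the same at B3LYP-D3(BJ)/def2-SVP for 322, the other way round for 2 and too close to call for 25; the count takes in this pair too.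

Turning to a further pair of the class, the gap at B3LYP/def2-SVP carries over to B3LYP-D3(BJ)/def2-SVP as it is, within 0.8 kcal/mol in eight cases of ten; the barriers themselves move at least twice as far: 7.2 kcal/mol in the median against 0.3 kcal/mol; what is counted is what the change of level does to a pair's gap, not the error of either level.

With 0.2 kcal/mol, the move of this pair's gap lies within the allowance of 0.8 kcal/mol; the trifluoromethyl member has the lower barrier at B3LYP/def2-SVP and at B3LYP-D3(BJ)/def2-SVP alike: the order holds.

How often such an estimate holds was counted on some computed cases of the class; for further cases it may hold less often.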